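`COC(=O)[C:4]([CH2:7][C@H:1](F)[CH:9]=[CH2:6])=[CH2:3]`

Let us begin with what we have on the board. The ester group sits on C4, and C4 is doubly bonded to the methylene end C3. C4 also carries the methylene carbon C7. The next carbon along the chain is C1, which bears the fluorine. C1 is joined to C9, and C9 is doubly bonded to the methylene end C6. We write the step as `COC(=O)[C:4]([CH2:7][C@H:1](F)[CH:9]=[CH2:6])=[CH2:3]>>COC(=O)[C:4](=[CH2:7])[CH2:3][CH2:6]/[CH:9]=[CH:1]\F`.

Reading the two sides against each other, we see that C6-C3 forms and C1-C7 breaks. In the drawing, C9-C1 rises to a double bond and C7-C4 rises to a double bond. Likewise, C6-C9 drops to a single bond and C4-C3 drops to a single bond.

As drawn, from left to right, this step is a Cope rearrangement.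

The forecaster pictured a boat-shaped ring of six atoms at the saddle point. The forecaster reasoned that the path should run as a single continuous stage. It expected a barrier built from the cost of that boat and lowered by the ester group. The forecaster argued that the ester group should stabilize radical-like character at C4 and favour a tight transition state. It expected C6-C3 to change before C1-C7 and expected the transition state to be central overall.

Now we walk along the path. Energies are given in electronic energy at B3LYP-D3(BJ)/def2-SVP in the gas phase and a barrier is counted from the minimum at the reactant end of the path, unless something else is named. This step's numbers are for its boat transition state. By bond order is meant the Wiberg bond order in the IAO basis, by charge the IAO charge.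

How do C6-C3 and C1-C7 stand partway up? 27% into the stretch of the path in which the bonds change, the electronic energy at B3LYP-D3(BJ)/def2-SVP in the gas phase stands at 33.2 kcal/mol above the minimum at the reactant end of the path; C6-C3 is 2.37 Å long (bond order 0.16), C1-C7 is 1.91 Å long (0.72).

Where does the transition state lie? The transition state is reached at 49% of the stretch of the path in which the bonds change.

How high is that saddle point? The calculation gives a 46.3 kcal/mol barrier in electronic energy above the minimum at the reactant end of the path at ωB97M-V/def2-TZVP//B3LYP-D3(BJ)/def2-SVP in the gas phase. On the path itself, the climb comes out as a 39.9 kcal/mol barrier in electronic energy above the minimum at the reactant end of the path at B3LYP-D3(BJ)/def2-SVP in the gas phase. The blind forecast of 36.0 kcal/mol for the barrier in electronic energy above the minimum at the reactant end of the path at B3LYP-D3(BJ)/def2-SVP in the gas phase turned out 3.9 kcal/mol too low.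

On the position of the saddle point, the blind forecast that the transition state would be central holds: the two forming and breaking bonds have made 50% of their change in bond order at the transition state, on average: by that measure (under 40% early, over 60% late) it is central; where it lies on the way, in per cent of the stretch, is another measure.

Do C6-C3 and C1-C7 change together or one after the other? The blind forecast that C6-C3 would change before C1-C7 along the path has the numbers leaning against it: the bond orders partway up put C1-C7 ahead, though not by enough on every measure for a firm call.

The forecast that the path would run in one stage holds: the path has a single stage.

Beyond the saddle point, we return to C6-C3 and C1-C7. 96% into the stretch of the path in which the bonds change, the electronic energy at B3LYP-D3(BJ)/def2-SVP in the gas phase stands at 17.8 kcal/mol above the minimum at the reactant end of the path; C6-C3 is 1.67 Å long (bond order 0.91), C1-C7 is 2.57 Å long (0.04).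

From the point at 96% of that stretch the energy has 16.1 kcal/mol yet to fall to the minimum at the product end of the path. The step comes with a 1.7 kcal/mol reaction energy in electronic energy between the minima at the two ends of the path at B3LYP-D3(BJ)/def2-SVP in the gas phase.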